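Bonds to make and break in `COc1cccc(/[N:2]=[C:8](\C)[N-:5][N+:4]#[C:9]C)c1>>COc1cccc(-[n:2]2[c:9](C)[n:4][n:5][c:8]2C)c1`: C9-N2 forms, and that is the one new bond; nothing breaks outright. Three other bonds stay but change order. Writing the product ring with localised double bonds, C8-N2 drops to a single bond, N5-C8 rises to a double bond, and C9-N4 goes from triple to double.

Now the reactant, atom by atom. It holds an open chain of five atoms: N2, C8, N5, N4, C9. N2 carries the aryl ring, a benzene ring with a methoxy group meta to the nitrogen. C8 carries a methyl group and is double-bonded to N2. N5 has the formal negative charge and N4 the formal positive one, and the nitrogen-nitrogen bond between them is single. C9 carries the other methyl group and is triple-bonded to N4. As drawn, the aryl group stands trans to N5 across the double bond and cis to the methyl group on C8.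

The chain ends are N2 and C9, so joining them closes a ring with all five chain atoms in it. The product is that ring: five members, three nitrogens and two carbons, with the aryl ring on N2 and a methyl group on each carbon. N2 goes from two neighbours to three: the aryl carbon, C8 and C9. C9 also goes from two neighbours to three: the methyl carbon, N4 and N2. No atom of the product has a formal charge, so the opposite charges drawn on N4 and N5 are gone.

One saddle point links the open chain to the ring. How high is it?

No structure was relaxed in a solvent: each number there rests on single points at the gas-phase geometries and is set against the gas phase; energies are electronic, at B3LYP-D3(BJ)/def2-SVP, the barrier counted from the minimum at the reactant end of the path; 0.5 kcal/mol or less counts as about the same. The calculation finds a barrier of 4.9 kcal/mol in the gas phase for this ring closure. In the conductor-like model acetonitrile raises the barrier by 1.0 kcal/mol and toluene raises it by 0.5 kcal/mol: the second counts as about the same as in the gas phase. In SMD acetonitrile raises the barrier by 1.1 kcal/mol and toluene raises it by 0.6 kcal/mol. Which of the two continuum models is used, the conductor-like one or SMD, moves the barrier by no more than 0.5 kcal/mol for either solvent. The charges are IAO charges. The labelled atoms are N2, the nitrogen bearing the aryl ring, C8 and C9, the two carbons bearing methyl groups, and N4 and N5, the two nitrogens bonded to each other; C9-N2 forms, N5-C8 rises to a double bond, C9-N4 goes from triple to double, and C8-N2 drops to a single bond. The labelled atoms bear about as much charge, whatever its sign, at the transition state as at the reactant end of the path. Take 100 steps computed alike whose labelled atoms bear about as much charge, signs aside, at the transition state: acetonitrile in the conductor-like model lowers the barrier in 46 of them, leaves it about the same in 36 and raises it in 18; this step is among the 18 with the higher barrier; in SMD acetonitrile raises this step's barrier.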